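`[H]/[N:9]=[C:7](\N)O[CH2:6][N:5](C)[OH:2]`

A: Start with the ring of six atoms in which the bonds change at the saddle point: H2, O2, N5, C6, C7 and N9. The reactant is `[H]/[N:9]=[C:7](\N)O[CH2:6][N:5](C)[OH:2]`.
B: Walk me round it from the drawing.
A: O2 carries H2 and is bonded to N5. N5 is bonded to the methylene carbon C6. C6 is linked through an oxygen to C7, and C7 is doubly bonded to N9.
B: Which bonds go?
A: H2-O2 breaks and C6-N5 breaks. That releases `C[N:5]=[O:2]`, in which N5-O2 rises to a double bond.
B: And which come in?
A: N9-H2 forms and C7-C6 forms. C6 and C7 already share the bridging oxygen, so a ring of three atoms closes in the product `N[C:7]1([NH2:9])O[CH2:6]1`. C7-N9 drops to a single bond there, and C7 ends with two amino groups.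
B: Four bonds made or broken in one step. How high is the barrier, and how does the number move when the level changes?
A: The convention comes before any energy: the level is B3LYP-D3(BJ)/def2-SVP in the gas phase and the energies are given in electronic energy, unless something else is named; a barrier is counted from the minimum at the reactant end of the path.
B: Then the geometry's own level, please.
A: The calculation gives a barrier in electronic energy above the minimum at the reactant end of the path at B3LYP-D3(BJ)/def2-SVP in the gas phase that comes to 80.8 kcal/mol.
B: And the energy of the products against the reactant?
A: For that the calculation gives a 56.5 kcal/mol reaction energy in electronic energy between the minima at the two ends of the path at B3LYP-D3(BJ)/def2-SVP in the gas phase.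
B: Now take away the dispersion term and keep the structures. What does the barrier become?
A: The single points give a barrier in electronic energy above the minimum at the reactant end of the path at B3LYP/def2-SVP//B3LYP-D3(BJ)/def2-SVP in the gas phase that comes to 82.1 kcal/mol.
B: What does the term do, stated as a shift?
A: According to the calculation, at B3LYP-D3(BJ)/def2-SVP, in electronic energy, the D3(BJ) dispersion term lowers the barrier, counted from the minimum at the reactant end of the path, by 1.2 kcal/mol.
B: Reaction energy there?
A: The calculation gives a 55.4 kcal/mol reaction energy in electronic energy between the minima at the two ends of the path at B3LYP/def2-SVP//B3LYP-D3(BJ)/def2-SVP in the gas phase.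
B: One level remains. What is the barrier there?
A: The single points give a barrier in electronic energy above the minimum at the reactant end of the path at M06-2X/def2-TZVP//B3LYP-D3(BJ)/def2-SVP in the gas phase that comes to 85.3 kcal/mol.
B: And the shift against the geometry's own level?
A: By the calculation, going from B3LYP-D3(BJ)/def2-SVP to M06-2X/def2-TZVP//B3LYP-D3(BJ)/def2-SVP, in electronic energy in the gas phase, raises the barrier, counted from the minimum at the reactant end of the path, by 4.5 kcal/mol.
B: What is the reaction energy at this last level?
A: The calculation gives a 52.4 kcal/mol reaction energy in electronic energy between the minima at the two ends of the path at M06-2X/def2-TZVP//B3LYP-D3(BJ)/def2-SVP in the gas phase.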